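Every bond stays in place across this step, and the quinazoline core, its aminopyrazole arm and the aryl ring all keep their connections: `n1c(-c2ccc[cH:7][c:3]2[NH:4][C:8]([CH2:1][CH3:2])=[O:5])nc(c2c1cccc2)Nc1cc[nH]n1`. What happens here is a rotation around the bond from carbon to nitrogen in an N-aryl amide. The moving part is C8-N4, which joins the carbonyl carbon, bearing O5 and the ethyl group through C1, to the nitrogen that carries H4 and the ring carbon C3. OrbMol v2 (a neural network potential) produced the energies and geometries. Ahead of that calculation, a forecast was drawn from the structure alone.

The forecaster began from the partial double character of the amide, reasoning that a turn about the axis would break the donation of the nitrogen lone pair into the carbonyl, and that the aryl group, already drawing on that lone pair, would trim the barrier relative to a simple alkyl amide. It judged the starting form the disfavoured one, with the ring beside the ethyl group and forced out of the amide plane at a cost in conjugation and strain. In the final form it pictured the amide lying nearly flat with the ring, O5 in weak contact with the hydrogen on C7, and H4 aimed at a nitrogen of the neighbouring fused ring in a strong internal hydrogen bond. Some of that bond, it allowed, might survive at the start with poorer geometry, and it placed the end below the start on those grounds. It also reasoned that the hydrogen bond polarised and stiffened the amide, which made the climb from the end a tall one, and it took the barrier from the start as that climb minus the gap between the minima. At the saddle it saw the nitrogen pyramidalised, its lone pair cut off from the carbonyl, and the axis stretched to a near single bond.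

At the outset H4 stands on the side of O5, and at the finish C3 does. Barriers count from the starting form, as gas-phase electronic energy. The path passes over a saddle point 10.7 kcal/mol above the start and presents a barrier of 15.2 kcal/mol for the way back. One starting conformer underlies the barrier. The second minimum sits 4.5 kcal/mol below the first. The verdicts on energy come first. On the barrier the forecaster said 13.0 kcal/mol, which is 2.3 kcal/mol too high. On end minus start the forecaster offered -5.5 kcal/mol, which is 1.0 kcal/mol too low.

The geometry of the axis follows. At the outset C8-N4 is 1.37 Å, at the top 1.44 Å, at the finish 1.37 Å. For the axis at the transition state the guess, 1.44 Å, equals what was computed. The angle sum at N4 reads about 350° at the top, against 359° at the outset and 360° at the finish. At the top both groups on N4 lean toward O5, one on each face of the carbonyl plane. Just one of the two paths over the top was followed. At the top the torsion angle O5-C8-N4-H4 comes to 71°; it is about 15° at the outset and about 180° at the finish. The dihedral angle O5-C8-N4-C3 passes from about 180° at the outset to -70° at the top and to about 0° at the finish. At the top C8-C1 is 1.50 Å; it is 1.51 Å at the outset and 1.52 Å at the finish. The group joined through C1-C8 turns as well; the dihedral angle C2-C1-C8-O5 is about 70° at the outset, 1° at the top and about -30° at the finish. A turn about N4-C3 comes with the motion; at the outset the departure from flat about N4-C3 is about 45°, at the top about 25°, at the finish about 0°. The potential imitates ωB97M-V with def2-TZVPD.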